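`C[C:4]#[CH:6].C1CCC([S:2][OH:3])C1>>C[C:4](=[CH2:6])[S@:2](C1CCCC1)=[O:3]`

`C[C:4]#[CH:6].FC(F)[S:2][OH:3]>>C[C:4](=[CH2:6])[S@:2](C(F)F)=[O:3]`

As drawn, from left to right, either reaction is a syn addition of a sulfenic acid to an alkyne over five centres, giving the vinyl sulfoxide.

In the cyclopentyl member and the difluoromethyl member alike, the alkyne is propyne, with its methyl group on C4 and a terminal hydrogen on C6. The other partner in each is a sulfenic acid, in which S2 carries the hydroxyl oxygen O3, and O3 carries H3. The bond changes are identical in the two members. The O3-H3 bond breaks, C6-H3 forms and C4-S2 forms. C6-C4, a triple bond in the alkyne, is a double bond in the product, and S2-O3 goes from a single bond to a double bond. S2 keeps O3 and its own group throughout.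

That group on S2 is the one thing changed. The cyclopentyl group is a saturated ring of five carbons, joined to sulfur through one ring carbon. The difluoromethyl group is a single carbon bearing two fluorines and one hydrogen, joined to sulfur through that carbon. In each member the group stands directly on S2, an atom that takes on a new bond in the reaction. Each product is a vinyl sulfoxide: S2 is bonded to O3, to C4 and to the group, C4 still bears the methyl group, and C6 is a methylene end whose two hydrogens include H3.

Both kinds of energy are computed on one set of geometries, optimised at B3LYP-D3(BJ)/def2-SVP, with the harmonic frequencies from there; either member's barrier starts from the separated molecules; a gap is called only where it is larger than 1.0 kcal/mol; every barrier below is computed at B3LYP-D3(BJ)/def2-SVP in the gas phase; a free energy here means 298.15 K and an ideal gas at 1 atm for every molecule; from two separated molecules a barrier in free energy also counts the free motion that is lost when the two move as one at the saddle point, which the electronic energy leaves out.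

The cyclopentyl member's barrier stands at 7.5 kcal/mol and the difluoromethyl member's at 9.1 kcal/mol in electronic energy, a gap of 1.6 kcal/mol with the cyclopentyl member as the lower.

The cyclopentyl member comes to a barrier of 17.4 kcal/mol in free energy, the difluoromethyl member to one of 18.8 kcal/mol; the cyclopentyl member's is the lower by 1.4 kcal/mol.

The barriers move by +9.9 kcal/mol for the cyclopentyl member and by +9.7 kcal/mol for the difluoromethyl member between electronic energy and free energy; the difluoromethyl member's barrier less the cyclopentyl member's makes a gap of +1.6 kcal/mol before the change and of +1.4 kcal/mol after, a move of 0.2 kcal/mol.

For the 274 pairs counted in this class, which 197 reactions make up, by size, the median move is 10.3 kcal/mol for a barrier and 0.3 kcal/mol for a gap, and eight gaps of ten move by 0.7 kcal/mol or less; of the 119 pairs whose gap is called in electronic energy, the order in free energy is the same in 101, the reverse in none and too close to call in 18; this pair is one of those counted.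

As for a further pair of this class, what the gap is in electronic energy serves as the estimate in free energy, and eight of ten stay within 0.7 kcal/mol of that; the barriers themselves move at least twice as far: 10.3 kcal/mol in the median against 0.3 kcal/mol; the 0.7 kcal/mol comes from the spread of the gaps' moves and says nothing of the error of the harmonic treatment.

Here the gap moves by 0.2 kcal/mol, which is within the allowance of 0.7 kcal/mol; the pair's order holds: the cyclopentyl member has the lower barrier in electronic energy and in free energy.

How often such an estimate holds was counted on some computed cases of the class; for further cases it may hold less often.

Outside that comparison, on the same geometries, the more reliable ωB97M-V/def2-TZVP gives electronic barriers of 13.7 kcal/mol for the cyclopentyl member and 16.3 kcal/mol for the difluoromethyl member.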